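Notes on this step, for later use. Bonds to make and break in `O=[N+]([O-])c1cccc([C:8]#[N+:9][N-:7][CH:6]=[CH2:2])c1>>O=[N+]([O-])c1cccc([C:8]2=[N:9][N:7]=[CH:6][CH2:2]2)c1`: C8-C2 is the one new bond, and no pair of atoms loses its connection. Everything else is a reshuffle of bond types along the chain of C8, N9, N7, C6 and C2. The atoms of that chain keep their sequence on both sides of the arrow: N9 is bonded to C8 and N7, and N7 is bonded to N9 and C6. C8 and C2 are the two ends of the chain, so a ring closes. The product has a five-membered ring with two neighbouring nitrogens in it.

Going through the drawing atom by atom: C2 is a methylene end on both sides of the arrow and carries the same two hydrogens throughout. C6 keeps its one hydrogen. C6-C2 drops to a single bond. N7-C6 rises to a double bond. C8-N9 is drawn triple on the left and double on the right. N9 bears a formal plus charge and N7 a formal minus charge on the left; the ring on the right has neither. The nitro-bearing benzene ring stands on C8 on both sides, and the drawing changes none of its bonds.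

The step drawn here, read from left to right, is a 1,5-electrocyclisation of an N-vinyl nitrile imine.

What needs tracking is how C8-C2 comes into being along the path, from the reactant end to the product end, and where on that way the saddle point stands. Now the path, with its conventions: what follows is electronic energy at B3LYP-D3(BJ)/def2-SVP in the gas phase wherever nothing else is named, with each barrier counted from the minimum at the reactant end of the path. Also, by bond order is meant the Wiberg bond order in the IAO basis, by charge the IAO charge. Along the path the bonds change in one stage.

The atoms to keep an eye on are C8 and C2, the two that end up bonded. At 24% of the stretch of the path in which the bonds change the electronic energy at B3LYP-D3(BJ)/def2-SVP in the gas phase is 17.0 kcal/mol above the minimum at the reactant end of the path, with C8-C2 at 2.50 Å (bond order 0.24).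

Where does the transition state lie? The transition state comes at 33% of the stretch of the path in which the bonds change. How high is it? The calculation finds a barrier in electronic energy above the minimum at the reactant end of the path at B3LYP-D3(BJ)/def2-SVP in the gas phase that comes to 17.7 kcal/mol, and right beside it stands a barrier in electronic energy above the minimum at the reactant end of the path at ωB97M-V/def2-TZVP//B3LYP-D3(BJ)/def2-SVP in the gas phase that comes to 13.1 kcal/mol. How far has the bond change come there? Judged by how far the bond change has come at the transition state, 27% (under 40% early, over 60% late), the transition state is early; the per cent of the stretch says where it lies on the way, which is another measure.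

At which point of the path is the change in C8-C2 at its midpoint? C8-C2 is half changed at 49% of the stretch of the path in which the bonds change.

Next point, same atoms, C8 and C2. At 50% of the stretch of the path in which the bonds change the electronic energy at B3LYP-D3(BJ)/def2-SVP in the gas phase is 14.1 kcal/mol above the minimum at the reactant end of the path, with C8-C2 at 2.21 Å (bond order 0.55). The point at 50% of that stretch is not the path's end: its energy stands 53.4 kcal/mol above the minimum at the product end of the path. The step as drawn has a reaction energy in electronic energy between the minima at the two ends of the path at B3LYP-D3(BJ)/def2-SVP in the gas phase that comes to -39.3 kcal/mol. With the geometries unchanged, a better level, ωB97M-V/def2-TZVP, gives this step a reaction energy of -51.9 kcal/mol.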